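Two new bonds have to be made in `Cl[C:1]#[N+:4][N-:5]c1ccccc1.Brc1ccc([C:3]#[CH:7])cc1>>Cl[c:1]1[n:4][n:5](-c2ccccc2)[cH:7][c:3]1-c1ccc(Br)cc1`: C1-C3 and N5-C7, and the drawing shows none broken outright. C1, N4, N5, C7 and C3 end up in one ring of five atoms, with the phenyl group on N5 and the chlorine on C1. The other member keeps `ClC#[N+][N-]c1ccccc1` and takes `[CH:7]#[C:3]C(OC)OC`, where a dimethoxymethyl group replaces the 4-bromophenyl group on C3. So the one change sits directly on an atom that gains a bond, and C7 carries hydrogen in both members.

A sceptic wants some things settled before saying anything. How high is the barrier with each group? What happens at C1-C3, the new bond on the changed carbon? Does the change reach N5-C7, whose carbon C7 is next to C3?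

Barriers come up for inspection now, and a barrier needs a convention. What follows is electronic energy at ωB97M-V/def2-TZVP on geometries from B3LYP-D3(BJ)/def2-SVP in the gas phase wherever nothing else is named, with each barrier counted from the separated molecules. In the calculation, going from the dimethoxymethyl member to the 4-bromophenyl member raises the barrier in electronic energy above the separated molecules at ωB97M-V/def2-TZVP//B3LYP-D3(BJ)/def2-SVP in the gas phase by 1.8 kcal/mol, from 3.6 kcal/mol to 5.4 kcal/mol.

Now the transition states, bond by bond, beginning with the length of C1-C3, which comes with that of N5-C7. The optimised structures have C1-C3 at 2.38 Å and N5-C7 at 2.42 Å at the transition state of the 4-bromophenyl member, and C1-C3 at 2.37 Å and N5-C7 at 2.53 Å at the transition state of the dimethoxymethyl member.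

Lengths leave open how far each bond has come. Bond orders are Wiberg bond orders in the IAO basis, at B3LYP-D3(BJ)/def2-SVP. Is one of the two new bonds ahead in either member? At the transition state of the 4-bromophenyl member, C1-C3 and N5-C7 are about equally far along, and C1-C3 and N5-C7 are about equally far along at the transition state of the dimethoxymethyl member. Where on the path does the saddle point stand? The transition state is early in both members. And how do the members compare, bond by bond? The two members are about the same in the C1-C3 distance, the share of its change in bond order that C1-C3 has made and the share of its change in bond order that N5-C7 has made, all at the transition state.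

What remains is N5-C7 itself, the bond at C7. N5-C7 at the transition state of the 4-bromophenyl member, 2.42 Å, is shorter than that bond at the transition state of the dimethoxymethyl member, 2.53 Å.

Where does each reaction end? With the ring closed, the reaction energy in electronic energy between the separate, relaxed molecules of the two sides at ωB97M-V/def2-TZVP//B3LYP-D3(BJ)/def2-SVP in the gas phase for the dimethoxymethyl member, -119.0 kcal/mol, is lower than that for the 4-bromophenyl member, -116.1 kcal/mol.

Does the barrier go with the N5-C7 distance at the transition state?

In this pair the lower barrier in electronic energy above the separated molecules at ωB97M-V/def2-TZVP//B3LYP-D3(BJ)/def2-SVP in the gas phase goes with the longer N5-C7 distance at the transition state.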